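The bonds to be made and broken stand in the drawn reaction `c1([nH:6][c:1](=[O:2])c(C#N)c(C2CCCCC2)n1)Nc1ccc(cc1)Cl.[OH2:7]>>c1(ccc(Cl)cc1)Nc1nc(c(C#N)[c:1]([n:6]1)[OH:2])C1CCCCC1.[OH2:7]`: O2-H7 and H6-O7 form, N6-H6 and H7-O7 break. The drawing shows a proton shift from a nitrogen to the oxygen of the carbonyl group beside it, with water carrying the proton.

The substrate is a six-membered ring with two ring nitrogens. O2 is the carbonyl oxygen on C1, and N6, the ring nitrogen next to C1, carries H6. The ring carbon on the other side of C1 bears the cyano group, and the ring carbon on the other side of N6 bears an amino group with a chlorophenyl ring. The water brings O7 with H7 on it. In the product, O2 carries the former H7 as a hydroxyl group, C1-O2 turns into a single bond, N6 has lost H6, and O7 holds the former H6.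

Two questions are open for the transition state. Is each of H7 and H6 nearer to the atom it leaves or to the atom it joins? Where does the carbonyl bond stand between double and single?

For the two bonds that break, the calculation returns N6-H6 of length 1.02 Å at the path's reactant end and H7-O7 at 0.98 Å at the start of the path. For the two bonds that form, it has O2-H7 at 0.99 Å at the path's product end and H6-O7 at 0.97 Å in the path's last minimum. Between these two pictures, the four bonds have lengths of 1.25 Å for O2-H7 and 1.24 Å for H6-O7 and 1.26 Å for N6-H6 and 1.19 Å for H7-O7 at the saddle.

In what follows, Wiberg bond orders come from GFN2-xTB. How much bonding does each hydrogen share with its two neighbours? The two forming bonds carry an O2-H7 bond order of 0.37 at the saddle point and an H6-O7 bond order of 0.43. The two breaking bonds carry an N6-H6 bond order of 0.45 and an H7-O7 bond order of 0.47. The carbonyl bond has a C1-O2 bond order of 1.39.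

How high is the barrier for this shift, and where does the step finish? For the energies, the scale is gas-phase free energy (298 K, 1 atm, low modes treated after Grimme), from the partners' complex. The neural network potential OrbMol v2 produced energies and structures. The potential approximates ωB97M-V with def2-TZVPD. A small network trained on related steps at the potential's target DFT level corrected the electronic energies. The proton shift through water has an 11.2 kcal/mol barrier. For the overall step, the calculation yields a -0.7 kcal/mol reaction energy, between the minima at either end, the products staying together as one complex. Just one starting arrangement and conformer of the partners was followed. Thermal terms come from the uncorrected potential.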